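Given the two reactions `CCCc1cn[c:3]([O:1]/[CH:4]=[N:2]/C)nc1>>CCCc1cn[c:3]([N:2](C)[CH:4]=[O:1])nc1` and `C/[N:2]=[CH:4]/[O:1][c:3]1ncc(-c2ccccc2Cl)cn1>>C[N:2]([CH:4]=[O:1])[c:3]1ncc(-c2ccccc2Cl)cn1`, what does exchanging the propyl group for a 2-chlorophenyl group do to the barrier?

Both reactants carry a ring of six atoms, two of them nitrogen. C3 is the ring carbon between those two ring nitrogens, and it bears O1. O1 is joined to C4, which bears one hydrogen and is double-bonded to N2, and N2 bears a methyl group. The varied group stands on the ring carbon opposite C3. It sits on no atom that gains or loses a bond and on no neighbour of one. The propyl member has a chain of three carbons there. The 2-chlorophenyl member has a benzene ring there, with chlorine on the carbon next to the point of attachment. Nothing else differs between the two reactants.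

The drawn reaction reads the same in both members. C3-N2 forms and C3-O1 breaks in the same step, and the ring moves from O1 to N2. O1-C4 rises to a double bond and C4-N2 drops to a single bond. In the product, N2 carries the ring through C3, the methyl group and C4, while C4 keeps its hydrogen.

Does a change across the ring reach the barrier, and does it reach the two bonds at C3? How high is the barrier in each member?

Here the level is ωB97M-V/def2-TZVP//B3LYP-D3(BJ)/def2-SVP in the gas phase, energies are told in electronic energy and a barrier is measured from the reactant at its lowest located minimum, save where something else is named. Going from the 2-chlorophenyl member to the propyl member raises the barrier in electronic energy above the reactant at its lowest located minimum at ωB97M-V/def2-TZVP//B3LYP-D3(BJ)/def2-SVP in the gas phase by 2.1 kcal/mol, from 34.7 kcal/mol to 36.8 kcal/mol.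

Now the transition states. The varied group stands on the ring that holds C3. The bond to ask about next is C3-N2, the new one, and then C3-O1, the one that is lost. How long is each of them at the transition state, and how much of its change in bond order has each made?

By bond order is meant the Wiberg bond order in the IAO basis, at B3LYP-D3(BJ)/def2-SVP. For these two bonds, the two members are about the same in the C3-N2 distance, the C3-O1 distance, the share of its change in bond order that C3-N2 has made and the share of its change in bond order that C3-O1 has made, all at the transition state. As for the position on the path, the transition state is central in both members.

Where does each step end? The reaction energy in electronic energy between the reactant and the product, each at its lowest located minimum at ωB97M-V/def2-TZVP//B3LYP-D3(BJ)/def2-SVP in the gas phase for the 2-chlorophenyl member, -24.2 kcal/mol, and that for the propyl member, -23.6 kcal/mol, are about the same.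

And at the level of the geometries themselves? The barrier in electronic energy above the reactant at its lowest located minimum at B3LYP-D3(BJ)/def2-SVP in the gas phase for the propyl member, 35.3 kcal/mol, is higher than that for the 2-chlorophenyl member, 33.6 kcal/mol.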